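Which number is the barrier of the reaction `C[C:8]1=[CH:2][CH2:13][CH2:10][CH:5]=[C:6]1F.C[C:4]#[C:7]C>>C[c:8]1[cH:2][cH:13][cH:10][cH:5][c:6]1F.C/[CH:4]=[CH:7]\C`? H13-C4 and H10-C7 have to be made, and H13-C13 and C10-H10 have to be broken. H13 passes from C13 to C4, and H10 passes from C10 to C7. C13 and C10 are neighbours in the six-membered ring of `C[C:8]1=[CH:2][CH2:13][CH2:10][CH:5]=[C:6]1F`. C4 and C7 are the two ends of the triple bond of `CC#CC`, and they are joined by a double bond in `C/C=C\C`. The methyl group on C8 and the fluorine on C6 stay in place in `Cc1ccccc1F`. As drawn, from left to right, this step is a transfer of two hydrogens from a cyclohexadiene to an alkyne, drawn as one step.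

The drawing leaves three things open. How high does the saddle point lie? How does that height change with the kind of energy that is quoted? From which starting point is it counted, the separated molecules or the complex that they form?

The answer starts from the bare electronic energy. What follows is electronic energy at ωB97M-V/def2-TZVP on geometries from B3LYP-D3(BJ)/def2-SVP in the gas phase, with each barrier counted from the separated molecules, wherever nothing else is named. The calculation places the saddle point at a 37.3 kcal/mol barrier above the separated molecules, in electronic energy at ωB97M-V/def2-TZVP//B3LYP-D3(BJ)/def2-SVP in the gas phase.

Now the kinds of energy, one after the other, with the zero kept in place. Next in line comes a 34.4 kcal/mol barrier above the separated molecules, in electronic energy with zero-point energy at ωB97M-V/def2-TZVP//B3LYP-D3(BJ)/def2-SVP in the gas phase. The kind after it brings a 33.9 kcal/mol barrier above the separated molecules, in enthalpy at ωB97M-V/def2-TZVP//B3LYP-D3(BJ)/def2-SVP in the gas phase. The free energy of activation is the difference in Gibbs energy between the saddle point and the starting point of the count, the quantity that enters the rate constant. Here the saddle point stands at a 46.1 kcal/mol barrier above the separated molecules, in free energy (harmonic, 1 atm) at ωB97M-V/def2-TZVP//B3LYP-D3(BJ)/def2-SVP in the gas phase. Two choices remain inside the free energy: how the low modes are treated and which standard state applies. The first choice leads to a 46.4 kcal/mol barrier above the separated molecules, in free energy (low modes after Grimme, 1 atm) at ωB97M-V/def2-TZVP//B3LYP-D3(BJ)/def2-SVP in the gas phase. The second leads to a 44.2 kcal/mol barrier above the separated molecules, in free energy (harmonic, 1 M) at ωB97M-V/def2-TZVP//B3LYP-D3(BJ)/def2-SVP in the gas phase. Both choices at once lead to a 44.5 kcal/mol barrier above the separated molecules, in free energy (low modes after Grimme, 1 M) at ωB97M-V/def2-TZVP//B3LYP-D3(BJ)/def2-SVP in the gas phase.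

The next question is the zero. The saddle point stays one and the same, and the zero moves. The new zero brings a 41.9 kcal/mol barrier above the complex of the two partners, in electronic energy at ωB97M-V/def2-TZVP//B3LYP-D3(BJ)/def2-SVP in the gas phase. Beside it, counted from the complex of the two partners the barrier in electronic energy at B3LYP-D3(BJ)/def2-SVP in the gas phase is 6.3 kcal/mol higher than counted from the separated molecules. Keep basis-set superposition in mind: with a double-zeta basis, partners that sit close use each other's basis functions, so the complex and the saddle point both come out a few kcal/mol too low relative to the separated molecules. With the complex as zero, the free energy brings a 40.2 kcal/mol barrier above the complex of the two partners, in free energy (harmonic, 1 atm) at ωB97M-V/def2-TZVP//B3LYP-D3(BJ)/def2-SVP in the gas phase.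

Where does the step lead? The path ends in `Cc1ccccc1F` and `C/C=C\C`. The step has a reaction energy that comes to -42.9 kcal/mol between the minima at the two ends of the path, in electronic energy at ωB97M-V/def2-TZVP//B3LYP-D3(BJ)/def2-SVP in the gas phase. The same path has a reaction energy that comes to -46.6 kcal/mol between the minima at the two ends of the path, in electronic energy at B3LYP-D3(BJ)/def2-SVP in the gas phase.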